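`FC(F)c1cccc[n:7]1.C[C:4](=[O:8])[O:5][OH:1]`

A difluoromethyl group sits on the ring carbon next to N7 of the pyridine `FC(F)c1cccc[n:7]1`, and an acetyl group sits on O5 of the peracid `C[C:4](=[O:8])[O:5][OH:1]`, whose terminal O1 carries H1. The reaction as drawn is `FC(F)c1cccc[n:7]1.C[C:4](=[O:8])[O:5][OH:1]>>FC(F)c1cccc[n+:7]1[O-:1].C[C:4]([OH:8])=[O:5]`. The step drawn here, read from left to right, is an oxidation of a pyridine at nitrogen to its N-oxide by a peracid. The product side also holds two molecules. One is the N-oxide `FC(F)c1cccc[n+:7]1[O-:1]`, in which N7 bears a formal positive charge and O1 a formal negative charge. The other is acetic acid `C[C:4]([OH:8])=[O:5]`, in which O8 carries the former H1 and O5 is the carbonyl oxygen on C4. Two bonds are new on the product side: N7-O1 forms between the ring nitrogen and the terminal oxygen of the peracid, and H1-O8 forms at the oxygen that is the carbonyl oxygen of the peracid. Two bonds are gone: O1-O5 breaks, which parts the peroxide link, and O1-H1 breaks, which removes the hydrogen from the oxygen now on the ring nitrogen. At C4 the two oxygens exchange roles, as C4-O8 drops to a single bond and O5-C4 rises to a double bond. The two reaction energies told here are taken between the separate, relaxed molecules of the two sides, as the product side's energy less the reactant side's; in this class two molecules become two others; the geometries, the harmonic frequencies and the energies all come from one level, B3LYP-D3(BJ)/def2-SVP in the gas phase. This step has an electronic reaction energy of -25.1 kcal/mol; with zero-point energy it stands at -24.4 kcal/mol: a correction of +0.7 kcal/mol. Zero-point energy is what vibrations hold even at absolute zero: the correction is the product side's zero-point energy less the reactant side's. Whatever the class, over 2,071 computed steps in which two molecules become two others, the largest with 23 non-hydrogen atoms, +1.2 kcal/mol is the median correction, and from -0.2 kcal/mol to +1.8 kcal/mol lie four in five; for a step whose class is not counted, that gives: electronic reaction energy plus 1.2 kcal/mol, margin 1.4 kcal/mol. A step run backwards has the opposite correction, though, so that estimate holds only for steps like those counted. Among 58 counted steps of this class the median correction is +0.6 kcal/mol; +0.5 kcal/mol to +0.7 kcal/mol holds four in five; this step's own correction lies at the upper end of that range. For a further step of the class: add 0.6 kcal/mol to its electronic reaction energy to obtain the one with zero-point energy; margin 0.1 kcal/mol, that range's farthest reach from its median; what the margin covers is the correction's spread, not the error of a reaction energy. For this step the coarser estimate is -23.9 kcal/mol, the computed value -24.4 kcal/mol: 0.5 kcal/mol away, inside the coarser rule's margin of 1.4 kcal/mol. Worked with the class's median, -25.1 kcal/mol plus 0.6 kcal/mol comes to -24.5 kcal/mol, 0.1 kcal/mol from the computed -24.4 kcal/mol, inside the class's margin of 0.1 kcal/mol; of the two the class's rule lands nearer.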